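`O[C:11](O)=[O:6].C[C:3](C)=[CH2:12]>>C[C:3]1(C)[O:6][C:11](O)(O)[CH2:12]1` is the first reaction, and I start with its named atoms. C11 is the carbonyl carbon of carbonic acid, `O[C:11](O)=[O:6]`: it carries two hydroxyl groups and a double bond to O6, the carbonyl oxygen. C3 and C12 are the two ends of the double bond in isobutene, `C[C:3](C)=[CH2:12]`. C3 is the end that bears the two methyl groups, and C12 is the plain methylene end.

The product is `C[C:3]1(C)[O:6][C:11](O)(O)[CH2:12]1`. To get there, C12-C11 forms, a new carbon-carbon bond, and C3-O6 forms, a new carbon-oxygen bond. C3-C12 drops to a single bond, and C11-O6 drops to a single bond. At the saddle point the reacting atoms form a ring of four atoms. The product keeps a ring of four atoms as well: going round it, C3, O6, C11 and C12, with C12 joined back to C3. What is new at the end is that ring, and the product has no double bond left anywhere. C11 now has four single bonds, to its two hydroxyl groups, to O6 and to C12. C3 holds on to its two methyl groups. The hydrogens of this drawing sit on the hydroxyl groups, on the methyl groups and on C12, and each one stays on the atom where it began.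

`[H]/[N:8]=[CH:2]/[C:5](C)=[CH:7]/O.C[CH3:14]>>C/[C:5](=[CH:2]/[NH2:8])[CH:7](O)[CH2:14]C` is the second reaction. Its larger molecule, `[H]/[N:8]=[CH:2]/[C:5](C)=[CH:7]/O`, is a short chain with an imine at one end and an enol at the other. N8 is the imine nitrogen, carrying one hydrogen and a double bond to C2. C2 is the imine carbon, with one hydrogen of its own and a link to C5. C5 bears a methyl group and a double bond to C7. C7 is the enol carbon, with one hydrogen and a hydroxyl group. The other molecule is ethane, `C[CH3:14]`: C14 is one of its carbons and H14 is one of the hydrogens on C14.

The product is `C/[C:5](=[CH:2]/[NH2:8])[CH:7](O)[CH2:14]C`. C7-C14 forms, a new carbon-carbon bond. H14 crosses over to the nitrogen: C14-H14 breaks and N8-H14 forms. Along the chain the double bond pattern shifts: N8-C2 drops to a single bond, C5-C2 rises to a double bond, and C7-C5 drops to a single bond. At the saddle point the reacting atoms C7, C14, H14, N8, C2 and C5 form a ring of six atoms. The product itself is an open chain. N8 now carries two hydrogens, an amino group on C2, and C2 and C5 share the one remaining double bond. C7 has turned into a saturated carbon bearing its hydroxyl group, its hydrogen and an ethyl group built from ethane. The other hydrogens of this drawing sit on C2, on C7, on the methyl group of C5, on the hydroxyl group and on the two carbons of ethane.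

Put the two drawings next to each other and some things line up. Each reaction builds a new carbon-carbon bond, and each uses up double bonds of its starting materials. The differences are just as easy to read. One product is a ring and the other a chain, and one reaction carries a hydrogen from carbon to nitrogen while the other leaves every hydrogen at home.

With carbonic acid and isobutene in one drawing and the imine and ethane in the other, one or more of the bonds that form or break in the second reaction end at a hydrogen atom, in the first reaction none does; both start from two molecules and end as one; the two are paired because their electronic barriers lie within 5.0 kcal/mol, their heavy atoms within three, they share no molecule and are not of one class.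

The level is ωB97M-V/def2-TZVP on geometries from B3LYP-D3(BJ)/def2-SVP in the gas phase throughout; each barrier is counted from the separated molecules. Zero-point and thermal terms come from a frequency calculation at B3LYP-D3(BJ)/def2-SVP, at 298.15 K.

From electronic energy to free energy, the first reaction's barrier in kcal/mol reads 53.3 (electronic energy), 53.0 (zero-point energy added), 52.5 (enthalpy), 64.8 (free energy, harmonic, 1 atm), 63.0 (free energy, low modes after Grimme, 1 M). For the second reaction, in kcal/mol: 48.4 in electronic energy, 47.2 with zero-point energy, 46.3 as an enthalpy, 58.6 as a free energy (harmonic, 1 atm), 56.6 as a free energy (low modes after Grimme, 1 M).

From 1 atm to 1 M both free-energy barriers fall by 1.9 kcal/mol at 298.15 K (RT ln 24.46): in each reaction two molecules become one saddle point. The low modes' treatment after Grimme moves the first reaction's barrier by +0.1 and the second's by -0.1 kcal/mol in the last step, apart from the standard state.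

The first reaction's barrier is the higher in both: by 4.9 kcal/mol in electronic energy and by 6.4 kcal/mol in free energy (low modes after Grimme, 1 M), a gap wider by 1.5 kcal/mol. Step by step, the first reaction's barrier less the second's changes by +0.9 with zero-point energy, by +0.4 on the way to enthalpy, by 0.0 on the way to free energy and by +0.2 kcal/mol in the last step; a plus raises the first reaction's barrier against the second's. The largest of the four parts is that of zero-point energy; in 57 of every 100 pairs of this kind (a hydrogen at the changing bonds in one reaction alone; both from two molecules to one) chosen as this one is, computed alike, in which one step leads at all, the same step leads. Adding zero-point energy moves the second reaction's barrier by -1.2 and the first reaction's by -0.3 kcal/mol: the second reaction's step is the lower.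

In the second reaction the bond that breaks, C14-H14, sits on ethane, at the carbon that ends up joined to C7. Before anything changes the first reaction has ten bonds to hydrogen as drawn, the second thirteen. Above 2,500 cm-1 the first reaction has ten modes in the two separate molecules and ten at the saddle point, the second thirteen and twelve; in both the first count equals the number of bonds to hydrogen atoms; in the second reaction one bond to hydrogen breaks, C14-H14, and one such mode is missing at the saddle point; in the first reaction none breaks and none is missing. The first reaction's zero-point step has +0.2 from the modes above 2,500 cm-1 and -0.5 kcal/mol from all other modes together, the second's -4.4 and +3.2 kcal/mol: the part of the modes above 2,500 cm-1 is the lower in the second reaction. The zero-point step is the lower where a hydrogen is among the atoms whose bonds form or break, as in 67 of 100 pairs of this kind; here every pair of the kind is counted, whichever step leads, and only the two zero-point steps are compared. The modes above 2,500 cm-1 are the stretches of the bonds to hydrogen; in the second reaction the hydrogen whose bond breaks has no such stretch at the saddle point, and that stretch's zero-point energy comes off the barrier; all other modes together close again 3.7 kcal/mol of the gap of 4.6 kcal/mol that the modes above 2,500 cm-1 put between the two zero-point steps.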